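What can be read off the drawing before anything is computed? The reactant `C[C:1](=[CH2:5])/[CH:6]=[CH:9]\N` has a chain of four reacting carbons, C5, C1, C6 and C9. C1 bears a methyl group, C5 is a methylene end, and C9 bears the amino group. In the product `C[C:1]1=[CH:6][CH:9](N)[CH2:5]1` the same four carbons make a ring, and the amino group sits on a saturated carbon. C9-C5 forms. C1-C5 drops to a single bond, C6-C9 drops to a single bond, and C1-C6 rises to a double bond.

How high should the barrier be, judged from the drawing alone? The forecaster reasoned that the amino group on C9 would have to turn inward at the transition state, where its lone pair should repel the electrons of the forming bond. It also reasoned that the conjugation between nitrogen and the diene should stabilise the reactant and would be absent in the product. Both effects were expected to raise the barrier above that of an unsubstituted diene. The forecaster thought that the geometry at the double bond and the methyl group on C1 could trim it slightly. It expected the functional to give rather low values for closures of this kind. For the C9-C5 contact the forecaster assumed the usual separation of such closures, and it expected the amino group and the unfavourable energy balance to alter it only marginally.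

The RGD1 data set gives the saddle point and the energies: electronic energies at B3LYP-D3/TZVP in the gas phase, each side as the set optimised it. Ours, on the set's geometries, are the bond orders (Wiberg, IAO basis) and the IAO charges, at B3LYP-D3(BJ)/def2-SVP. The set assigned the saddle point to this reaction with a trained classifier, and it reports no path followed from it at a DFT level.

How close are the two termini at the saddle point? The optimised structure has a C9-C5 distance of 2.19 Å at the transition state. On that separation: the forecast of 2.13 Å for C9-C5 was 0.06 Å too short, which counts as a hit. How much bonding goes with this distance? The analysis assigns a C9-C5 bond order of 0.57, and C9-C5 stands at 55% of its change in bond order. The three bonds of the chain show a C1-C5 bond order of 1.31, a C1-C6 bond order of 1.57 and a C6-C9 bond order of 1.28. Which side does this picture look like? The transition state is central.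

Only now the question of height. The calculation finds a barrier of 57.2 kcal/mol above the reactant. The blind forecast of 49.0 kcal/mol for the barrier was 8.2 kcal/mol too low. How do the two sides compare? Between them stands a reaction energy of 16.9 kcal/mol. For the way back that leaves a 40.3 kcal/mol reverse barrier above the product.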